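Notes on this one, straight from the drawing: `[CH2:3]=[O+:5][O-:8].Brc1ccc(C[OH:2])cc1>>Brc1ccc(C[O:2][CH2:3][O:5][OH:8])cc1`. On the left, C3 is a methylene end carrying two hydrogens and a double bond to O5, and O8 is the terminal oxygen on O5; the drawing puts a formal plus on O5 and a formal minus on O8. The other molecule is para-bromobenzyl alcohol: O2 sits on the benzylic carbon and holds H2, and the bromine stands on the ring carbon opposite that benzylic arm. As drawn, from left to right, this step is an addition of the O-H bond of a single water or alcohol molecule across a carbonyl oxide, computed in the gas phase. The right side is one molecule, `Brc1ccc(C[O:2][CH2:3][O:5][OH:8])cc1`, uncharged as drawn. Two bonds are new there. C3-O2 forms, joining the methylene carbon of the carbonyl oxide to the alcohol oxygen, and O8-H2 forms at the terminal oxygen. One bond is gone: O2-H2 breaks, and O2 now has the benzylic carbon and C3 as its two partners. C3-O5 drops to a single bond, which makes C3 a methylene group between two oxygens, O2 and O5. O8 is the hydroxyl oxygen of a hydroperoxide group on the right, and that group is attached to C3 through O5. Reading along the new chain from the ring: benzylic carbon, O2, C3, O5, O8, H2. The two reaction energies told here are taken between the separate, relaxed molecules of the two sides, as the product side's energy less the reactant side's; the class is one in which two molecules become one; energies, geometries and harmonic frequencies alike come from B3LYP-D3(BJ)/def2-SVP, gas phase. The electronic reaction energy of this step, -56.0 kcal/mol, becomes -52.3 kcal/mol with zero-point energy: the correction amounts to +3.7 kcal/mol. Joining two molecules into one turns part of their free motion into vibrations; each vibration holds zero-point energy even at absolute zero, and the product side carries more of that energy. Over 22,029 computed steps of every class in which two molecules become one (up to 28 non-hydrogen atoms), the correction has a median of +4.5 kcal/mol, and four in five lie between +3.4 kcal/mol and +5.6 kcal/mol; for a step whose class is not counted, that gives: electronic reaction energy plus 4.5 kcal/mol, margin 1.1 kcal/mol. That margin comes from the classes counted, most of them cycloadditions, and holds less often outside them. Among 95 counted steps of this class the median correction is +3.7 kcal/mol; +2.9 kcal/mol to +4.9 kcal/mol holds four in five; the step told here stands inside that range. On a further step of the class the estimate of the reaction energy with zero-point energy is its electronic reaction energy plus 3.7 kcal/mol, give or take 1.2 kcal/mol (how far that range reaches from its median); neither margin says how accurate a reaction energy is at this level: each measures the spread of the correction. For this step the count of molecules alone leads to -51.5 kcal/mol, the calculation to -52.3 kcal/mol: a gap of 0.8 kcal/mol, inside the count's margin of 1.1 kcal/mol. The class's rule on this step: -56.0 kcal/mol plus 3.7 kcal/mol gives -52.3 kcal/mol, which is the computed value to the tenth; of the two the class's rule lands nearer.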